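Let us start at the reactant end of the path, with the two molecules as you see them drawn, each still holding only its own bonds. Take this reaction: `COC(=O)[C:1]#[N+:2][S-:8].FC(F)(F)Oc1ccc([C:5]#[N:6])cc1>>COC(=O)[c:1]1[n:2][s:8][c:5](-c2ccc(OC(F)(F)F)cc2)[n:6]1`. As drawn, from left to right, this step is a 1,3-dipolar cycloaddition of a nitrile sulfide to a cyano group.

Read the left-hand molecule atom by atom. C1 carries the methyl ester group and is joined by a triple bond to N2. N2 carries the positive formal charge and is bonded to S8, which carries the negative one. Now the right-hand molecule: a benzene ring with a trifluoromethoxy group on one carbon and, on the carbon opposite, the cyano group, with C5 triple-bonded to N6.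

Compare that with the right of the arrow. The product is drawn with a five-membered ring, and that ring holds one sulfur, two nitrogens and two carbons. Walk round it and you meet C1, N2, S8, C5 and N6 in turn, with N6 closing back onto C1. The ester group stays on C1, and the benzene ring stays on C5. So two bonds form, C1-N6 and S8-C5.

Three things stay open for you to follow: where along the path the transition state lies, how high the barrier is, and how far the forming bonds have come at that point. Now the conventions. What follows is electronic energy at B3LYP-D3(BJ)/def2-SVP in the gas phase, with each barrier counted from the complex of the two partners, wherever nothing else is named. Bond orders are Wiberg bond orders in the IAO basis.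

Put your eye on the pairs C1 and N6, and S8 and C5: at 3% of the stretch of the path in which the bonds change, the electronic energy at B3LYP-D3(BJ)/def2-SVP in the gas phase is 9.5 kcal/mol above the complex of the two partners, with C1-N6 at 2.37 Å (bond order 0.08), S8-C5 at 3.10 Å (0.06). Where does the transition state lie? The transition state lies at 28% of the stretch of the path in which the bonds change. Return to the same two pairs, C1 with N6 and S8 with C5: at 28% of the stretch of the path in which the bonds change, the electronic energy at B3LYP-D3(BJ)/def2-SVP in the gas phase is 13.2 kcal/mol above the complex of the two partners, with C1-N6 at 2.01 Å (bond order 0.32), S8-C5 at 2.83 Å (0.18).

Looking onward, the point at 28% of that stretch is not the path's end: its energy stands 59.2 kcal/mol above the minimum at the product end of the path. The step has a reaction energy that comes to -46.0 kcal/mol between the minima at the two ends of the path, in electronic energy at B3LYP-D3(BJ)/def2-SVP in the gas phase.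

And how high is the barrier that the two partners have to pass? The calculation gives the step a barrier that comes to 13.2 kcal/mol above the complex of the two partners, in electronic energy at B3LYP-D3(BJ)/def2-SVP in the gas phase. Right beside it stands a barrier that comes to 15.7 kcal/mol above the complex of the two partners, in electronic energy at ωB97M-V/def2-TZVP//B3LYP-D3(BJ)/def2-SVP in the gas phase. The path runs in one stage.

How far have the two forming bonds come at the transition state, in bond order? At the transition state the two forming bonds stand, on average, at 21% of their change in bond order; under 40% counts as early and over 60% as late, so it is early; the per cent of the stretch measures something else, the place on the way.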